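`C1CC(C)(C)c2c(c[c:2]([CH3:8])[c:1](-[n:3]3[c:5]4[cH:10]cc(cc4[nH][c:7]3=[S:4])C(=O)O)[cH:9]2)C1(C)C`

Start with the neighbours of N3-C1, and keep this drawing in front of you: `C1CC(C)(C)c2c(c[c:2]([CH3:8])[c:1](-[n:3]3[c:5]4[cH:10]cc(cc4[nH][c:7]3=[S:4])C(=O)O)[cH:9]2)C1(C)C`. Around N3-C1, C5 belongs to a fused ring, C7 bears a sulfur substituent, C2 bears a methyl group and C9 bears a hydrogen. Both geometries and energies were taken from a neural network potential named OrbMol v2. Now read the rest of the structure from those neighbours outward. C1 sits in a benzene ring, and on its far edge that ring is fused to a saturated carbon ring whose ring carbons next to the fusion each carry methyl groups. N3 sits in a ring that also holds C5, C7 and another nitrogen, which bears a hydrogen and is bonded to C7. S4 is double-bonded to C7. The benzene ring fused at C5 carries a carboxylic acid group, well away from the action. Four atoms deserve your attention as landmarks: H10 sits on the ring carbon bonded to C5, H9 sits on C9, H8 belongs to the methyl group on C2, and S4 you have already met.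

What is the motion? What happens here is a turn about the bond that joins two aromatic rings, through the flat form. No bond forms or breaks along the way, and the start and the end are drawn alike. The drawing still leaves you several questions. Which edge goes past which? At the top of the barrier C5 faces C9 and C7 faces C2. How far does the turn carry the rings? The twist about N3-C1 reads 7° at the top of the barrier, against about 80° in the starting form and about 80° in the final form. The torsion C5-N3-C1-C2 is -178° at the top of the barrier. Where are the tightest contacts? Where C5 passes C9, the nearest approach is H10···H9 at 1.88 Å, and where C7 passes C2, the nearest approach is S4···H8 at 2.65 Å. Does the frame around the turning bond give way? At the top of the barrier N3-C1 measures 1.45 Å; it is 1.43 Å in the starting form and 1.43 Å in the final form. At the top of the barrier the angle N3-C1-C9 comes to 115°; it is 119° in the starting form and 119° in the final form.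

Those are the shapes along the path you have just walked. A second flat form, C5 beside C2, was left out. Now turn to the energies of that path. The potential aims to copy ωB97M-V with def2-TZVPD. What does the passage cost you? The zero is the starting minimum, in gas-phase electronic energy. The path crosses a saddle point 31.4 kcal/mol above the start. The path started from a single initial conformer. And how does the end compare with the start? The end lies at 0.0 kcal/mol against the start, which counts as level.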